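The acetoxy member: `CC(=O)O[C:8]1=[C:4](C#N)[C:2](=[O:1])[C:9](=[O:3])[O:7]1>>CC(=O)O[C:8]([C:4](C#N)=[C:2]=[O:1])=[O:7].[C-:9]#[O+:3]`. The propyl member: `CCC[C:8]1=[C:4](C#N)[C:2](=[O:1])[C:9](=[O:3])[O:7]1>>CCC[C:8]([C:4](C#N)=[C:2]=[O:1])=[O:7].[C-:9]#[O+:3]`. The pair shown is made of two reactions of a single class: each time, from left to right as drawn, a loss of carbon monoxide from a furan-2,3-dione to an alpha-oxoketene.

Same in both: the left-hand side is a single molecule, a five-membered ring, and the right-hand side is two molecules. The ring runs O7, C8, C4, C2, C9 and back to O7, with a cyano group on C4, O1 double-bonded to C2 and O3 double-bonded to C9. On the right stand an open-chain ketene and carbon monoxide, the latter made of C9 and O3 alone. Between the two sides O7-C9 and C9-C2 break, so the ring is gone and C9 stands apart with O3. C9-O3 is the triple bond of carbon monoxide on the right. O7-C8 rises to a double bond, a new carbonyl at C8. C2-C4 rises to a double bond, which gives the ketene unit C4, C2, O1. C4-C8 drops to a single bond. The one changed group stands on C8: the acetoxy member has an acetoxy group there, joined through its single-bonded oxygen, and the propyl member has a propyl group, joined through carbon. On each side it sits directly on C8, an atom whose bonds change, next to O7 and C4. On the left it is attached two bonds from C2 and two bonds from C9.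

Both reaction energies are defined alike: the difference between the separate, relaxed molecules of the two sides, with the left-hand side subtracted; which member has the lower, that is the more negative, reaction energy is said only for differences above 1.0 kcal/mol; gas phase and electronic energy are common to the four reaction energies; the four numbers rest on the structures optimised at B3LYP-D3(BJ)/def2-SVP. For the reaction energy at B3LYP-D3(BJ)/def2-SVP the calculation returns 14.3 kcal/mol for the acetoxy member and 23.2 kcal/mol for the propyl member: the acetoxy member is lower in reaction energy by 8.9 kcal/mol. The acetoxy member has a reaction energy of 8.1 kcal/mol at B3LYP-D3(BJ)/def2-TZVP, the propyl member one of 16.7 kcal/mol, so that the acetoxy member lies 8.6 kcal/mol lower. The difference, the propyl member's reaction energy less the acetoxy member's, is itself a reaction energy: that of a formal exchange, the propyl member's reaction run forwards and the acetoxy member's run backwards. Between B3LYP-D3(BJ)/def2-SVP and B3LYP-D3(BJ)/def2-TZVP the shifts in reaction energy are -6.2 kcal/mol for the acetoxy member, -6.5 kcal/mol for the propyl member; that takes the difference from +8.9 kcal/mol to +8.6 kcal/mol: a change of 0.3 kcal/mol. Within the class (391 counted pairs from 284 reactions), 0.3 kcal/mol is the median size of a difference's change, 6.5 kcal/mol that of a reaction energy's shift; in eight pairs out of ten the change is 0.7 kcal/mol or less; of 231 pairs with a lower member at B3LYP-D3(BJ)/def2-SVP, that member is still the lower at B3LYP-D3(BJ)/def2-TZVP in 220, the other one in none, and the call is too close in 11; the pairs counted for the class include this pair. On a further pair from this class, take the difference as it stands at B3LYP-D3(BJ)/def2-SVP and use that value at B3LYP-D3(BJ)/def2-TZVP: eight pairs out of ten stay within 0.7 kcal/mol; the lower member stays the lower in 220 of 231 pairs that can be ranked; a difference changes by 0.3 kcal/mol in the median, a reaction energy on its own shifts by 6.5 kcal/mol: at least twice as much; the accuracy of either level is not what these counts test. Carried over unchanged, this pair's difference would be off by 0.3 kcal/mol, within the 0.7 kcal/mol allowed; at B3LYP-D3(BJ)/def2-SVP as at B3LYP-D3(BJ)/def2-TZVP, the lower reaction energy belongs to the acetoxy member.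

How often such an estimate holds was counted on some computed cases of the class; for further cases it may hold less often.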